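`CO[c:9]1o[cH:2][cH:1][cH:4]1.COC(=O)C[CH:8]=[O:7]`

Look at what sits on the reacting atoms. In the furan, C9 carries a methoxy group beside the ring oxygen, and C2 at the far end of the ring carries only a hydrogen. In the other molecule, C8 is the aldehyde carbon, bonded to O7 and to a methylene group that leads on to the ester group. Here is the step as drawn: `CO[c:9]1o[cH:2][cH:1][cH:4]1.COC(=O)C[CH:8]=[O:7]>>COC(=O)C[C@@H:8]1[C@@H:2]2O[C@@:9](OC)([CH:4]=[CH:1]2)[O:7]1`. As drawn, from left to right, this step is a hetero-Diels-Alder reaction of a diene with a heterodienophile.

Which bonds change? Two bonds form, C2-C8 and C9-O7. C8-O7 drops to a single bond, C2-C1 drops to a single bond, and C4-C9 drops to a single bond. C1-C4 rises to a double bond. The saddle point is the exo one, and its reacting atoms form a ring of six atoms.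

What would you predict from the drawing alone? The forecaster reasoned that the methoxy group pushes electron density toward C2. It reasoned that C2 should pair with the electrophilic carbon C8. The forecaster expected this polarity match to keep the barrier down. The forecaster judged that the ester group should add only minor activation. The forecaster reasoned that trading two pi bonds for two sigma bonds should pay. It expected the lost stabilization of the furan ring to count against that. It concluded that the step should still release energy.

Now for the numbers, and you need a convention for them: unless the sentence names something else, read every energy as electronic energy at ωB97M-V/def2-TZVP on geometries from B3LYP-D3(BJ)/def2-SVP in the gas phase and every barrier as measured from the separated molecules. How high is the saddle point? The calculation gives a barrier that comes to 13.1 kcal/mol above the separated molecules, in electronic energy at ωB97M-V/def2-TZVP//B3LYP-D3(BJ)/def2-SVP in the gas phase. The blind forecast of 20.0 kcal/mol for the barrier in electronic energy above the separated molecules at ωB97M-V/def2-TZVP//B3LYP-D3(BJ)/def2-SVP in the gas phase proved 6.9 kcal/mol too high.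

What happens when you change the kind of energy? Count in the zero-point energy and you arrive at a barrier that comes to 15.2 kcal/mol above the separated molecules, in electronic energy with zero-point energy at ωB97M-V/def2-TZVP//B3LYP-D3(BJ)/def2-SVP in the gas phase. Beside the same step, going from electronic energy to electronic energy with zero-point energy at B3LYP-D3(BJ)/def2-SVP in the gas phase raises the barrier, counted from the separated molecules, by 2.1 kcal/mol. Pass on to enthalpy and you meet a barrier that comes to 14.2 kcal/mol above the separated molecules, in enthalpy at ωB97M-V/def2-TZVP//B3LYP-D3(BJ)/def2-SVP in the gas phase. Now take free energy, where you find a barrier that comes to 29.9 kcal/mol above the separated molecules, in free energy (harmonic, 1 atm) at ωB97M-V/def2-TZVP//B3LYP-D3(BJ)/def2-SVP in the gas phase. Seen from the level of the geometries, going from electronic energy to free energy (harmonic, 1 atm) at B3LYP-D3(BJ)/def2-SVP in the gas phase raises the barrier, counted from the separated molecules, by 16.8 kcal/mol.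

Next come the low modes: in the treatment after Grimme, each vibration's entropy lies between that of a harmonic oscillator and that of a free rotor, the softer the vibration the closer to the rotor, while zero-point energy and enthalpy stay harmonic. That treatment yields a barrier that comes to 29.9 kcal/mol above the separated molecules, in free energy (low modes after Grimme, 1 atm) at ωB97M-V/def2-TZVP//B3LYP-D3(BJ)/def2-SVP in the gas phase. And the standard state? Changing it gives you a barrier that comes to 28.0 kcal/mol above the separated molecules, in free energy (harmonic, 1 M) at ωB97M-V/def2-TZVP//B3LYP-D3(BJ)/def2-SVP in the gas phase. With both changes you have a barrier that comes to 28.1 kcal/mol above the separated molecules, in free energy (low modes after Grimme, 1 M) at ωB97M-V/def2-TZVP//B3LYP-D3(BJ)/def2-SVP in the gas phase.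

Now keep the structures and change the method. What do you see? Keeping the structures of the saddle point and of the minima on both sides as B3LYP-D3(BJ)/def2-SVP gave them, the barrier in electronic energy above the separated molecules in the gas phase is 9.2 kcal/mol at B3LYP-D3(BJ)/def2-SVP, 6.6 kcal/mol at PBE0-D3(BJ)/def2-SVP, 11.6 kcal/mol at ωB97X-D/def2-SVP, 16.8 kcal/mol at ωB97X-D/def2-TZVP and 13.1 kcal/mol at ωB97M-V/def2-TZVP. Take the comparisons one at a time. In electronic energy in the gas phase, the change from B3LYP-D3(BJ)/def2-SVP to PBE0-D3(BJ)/def2-SVP//B3LYP-D3(BJ)/def2-SVP lowers the barrier, counted from the separated molecules, by 2.6 kcal/mol. Next, in electronic energy in the gas phase, the change from B3LYP-D3(BJ)/def2-SVP to ωB97X-D/def2-SVP//B3LYP-D3(BJ)/def2-SVP raises the barrier, counted from the separated molecules, by 2.4 kcal/mol. Then, in electronic energy in the gas phase, the change from B3LYP-D3(BJ)/def2-SVP to ωB97X-D/def2-TZVP//B3LYP-D3(BJ)/def2-SVP raises the barrier, counted from the separated molecules, by 7.6 kcal/mol.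

Where does the step lead? The path ends with a reaction energy of -4.5 kcal/mol between the minima at the two ends of the path, in electronic energy at ωB97M-V/def2-TZVP//B3LYP-D3(BJ)/def2-SVP in the gas phase. Its geometry level shows a reaction energy of 2.9 kcal/mol between the minima at the two ends of the path, in electronic energy at B3LYP-D3(BJ)/def2-SVP in the gas phase. The relaxed molecules show a reaction energy of -8.9 kcal/mol between the separate, relaxed molecules of the two sides, in electronic energy at ωB97M-V/def2-TZVP//B3LYP-D3(BJ)/def2-SVP in the gas phase. The blind forecast of -9.0 kcal/mol for the reaction energy in electronic energy between the separate, relaxed molecules of the two sides at ωB97M-V/def2-TZVP//B3LYP-D3(BJ)/def2-SVP in the gas phase proved 0.1 kcal/mol too low, which counts as a hit.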